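We begin with the ring of atoms in which the bonds change, and you need the reaction in front of you to see it: `C1CC1[C:4]([CH:6]=[CH2:7])=[O:2].C[C:9]1=[CH:5]C1>>C[C@:9]12C[C@H:5]1[O:2][C:4](C1CC1)=[CH:6][CH2:7]2`. The step drawn here, read from left to right, is a hetero-Diels-Alder reaction of a heterodiene with an alkene. Which atoms make that ring? Go round it and you meet O2, C4, C6, C7, C9 and C5: at the saddle point these six reacting atoms stand in one ring.

Where do they come from? The heterodiene is `[CH2:7]=[CH:6][C:4](=[O:2])C1CC1`, a ketone. Its chain of four atoms runs from the carbonyl oxygen O2 through the carbonyl carbon C4 to C6 and on to the terminal methylene carbon C7. The alkene is `C[C:9]1=[CH:5]C1`, a cyclopropene: its double bond joins C9 and C5 inside a three-membered ring, and the third atom of that ring is a methylene carbon.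

What does each reacting atom bear? C4 carries a cyclopropyl group, bonded to it beside O2 and C6. C6 carries one hydrogen and C7 carries two. On the other partner, C9 carries a methyl group and C5 carries one hydrogen, and the ring methylene carbon is bonded to both of them.

Now follow the bonds. C7-C9 forms, joining the vinyl end of the ketone to the ring carbon with the methyl group. O2-C5 forms, joining the carbonyl oxygen to the ring carbon with the hydrogen. Two bonds form, then, in the same step. And what becomes of the old double bonds? C4-O2 drops to a single bond. C7-C6 drops to a single bond. C9-C5 drops to a single bond. C6-C4 rises to a double bond.

You arrive at the product, `C[C@@:9]12[CH2:7][CH:6]=[C:4](C3CC3)[O:2][C@@H:5]1C2`. There O2 is bonded to C4 and to C5, and C4 keeps its cyclopropyl group and forms an enol ether with O2 and C6. C9 now has four carbon neighbours: the methyl group, C7, C5 and the ring methylene carbon. The three-membered ring is still there, as a cyclopropane.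

How far have the two new bonds come at the saddle point of this step?

How far a bond has come means the share that it has made of its change in Wiberg bond order between the path's two ends; energies are electronic, at B3LYP-D3(BJ)/def2-SVP, in the gas phase, counted from the complex of the two partners. The step has a barrier of 13.4 kcal/mol and a reaction energy of -46.0 kcal/mol. At the saddle point C7-C9 measures 2.13 Å (bond order 0.37) and O2-C5 measures 2.23 Å (bond order 0.23). There the two forming bonds have come 30% of their way on the mean; in its class, 153 steps computed alike, the median is 36% and eight of ten lie between 28% and 42%: this step lies inside that span. Up to a reaction energy of -28.7 kcal/mol, their median, these steps make up the more downhill half, with saddle points at a median of 32%; the other half at 39%: in this class the bonds have come less far at the saddle points of the more downhill steps; this step is of the more downhill half. Three classes, computed alike and ordered by their median reaction energies, each with that median and, behind it, the median of how far the bonds have come at its saddle points: 156 steps of the kind a reduction of a carbonyl group by a borane (hydride from boron to carbon): -41.2 kcal/mol, 31%; this step's own class, 153 steps: -28.7 kcal/mol, 36%; 49 steps of the kind a 1,5-shift of a silyl group between the two oxygens of a silyl enol ether of a 1,3-dicarbonyl compound: +0.7 kcal/mol, 50%. Of every 100 steps of this step's class 67 have the bond in C7-C9's place further along at the saddle point, 0 the one in O2-C5's place, and in 33 the two are level or no call can be made; for this step no call can be made. In this step's class the bonds have come within 8 points of the class's median in eight of ten or more of the steps: so much to allow for on a next step of the class; less far the more downhill that next step is.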